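At the reactant end of the path stands `C[c:3]1o[c:7](N)[n:9][c:1]1O`, a ring of five atoms as drawn: an oxygen, the carbon C7, the nitrogen N9, the carbon C1 and the carbon C3. C3 carries a methyl group, C7 an amino group and C1 a hydroxyl group. The ring oxygen is bonded to both C3 and C7, while these two carbons have no bond to each other. The product `C[C:3]12O[C:7]1(N)[N:9]=[C:1]2O` keeps every atom and every substituent in place but adds one link across the ring. One bond forms, C7-C3, and none breaks. With the oxygen that already bridges them, C3 and C7 then make up a ring of three atoms as drawn, and this small ring shares the new bond with a ring of four atoms made of C3, C7, N9 and C1. In the drawn product C7 and C3 each have four single bonds, and the only double bond left in the skeleton lies between C1 and N9.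

The drawn structures leave several things open. How close do C7 and C3 stand at the start of the stretch in which the bonds change, and what is the energy there? Where in that stretch does the transition state lie? How high is the barrier? How much of a bond is C7-C3 once the top has been passed?

Two conventions are needed to read the answers. For the energies, what follows is electronic energy at B3LYP-D3(BJ)/def2-SVP in the gas phase wherever nothing else is named, with each barrier counted from the minimum at the reactant end of the path. For the bonding, the bond orders are of Wiberg's kind, in the IAO basis and the charges are IAO charges.

The thing to look at near the start of the stretch is the gap between the two carbons on either side of the ring oxygen. In the calculation, at 7% of the stretch of the path in which the bonds change the electronic energy at B3LYP-D3(BJ)/def2-SVP in the gas phase is 72.0 kcal/mol above the minimum at the reactant end of the path, with C7-C3 at 1.87 Å (bond order 0.16).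

The next thing to look for is the top of the path. The reacting atoms there form a ring of three atoms, C3 and C7 held by the bridging oxygen. On the path, the transition state comes at 33% of the stretch of the path in which the bonds change. As for the course of the whole change, the path runs in one stage. The top is reached with a barrier of 77.1 kcal/mol in electronic energy above the minimum at the reactant end of the path at B3LYP-D3(BJ)/def2-SVP in the gas phase. Single-point energies on the same geometries yield a barrier of 73.0 kcal/mol in electronic energy above the minimum at the reactant end of the path at ωB97M-V/def2-TZVP//B3LYP-D3(BJ)/def2-SVP in the gas phase.

Beyond the top the same pair of carbons remains the place to watch, now with the question of how much of a bond has grown between them and how the energy stands. The computed path shows that at 53% of the stretch of the path in which the bonds change the electronic energy at B3LYP-D3(BJ)/def2-SVP in the gas phase is 75.2 kcal/mol above the minimum at the reactant end of the path, with C7-C3 at 1.64 Å (bond order 0.67).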